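In `C1CC1[N+:2](=[CH2:5])[O-:3].c1coc(C[C:7]#[CH:6])n1>>c1coc(C[C:7]2=[CH:6][O:3][N:2](C3CC3)[CH2:5]2)n1`, a cyclopropyl group sits on N2 of the nitrone, the atom between the two reacting ends of the dipole, and a methylene linker on C7 of the alkyne joins that carbon to an oxazole ring. The linker ends at the ring carbon that stands between the oxygen and the nitrogen of the oxazole. In the nitrone, N2 is formally positive and doubly bonded to C5, an unsubstituted methylene end, while O3, on the same nitrogen, is formally negative. The alkyne is terminal: C6 carries its one hydrogen, and C7 is the substituted carbon. Two bonds form between the partners: the carbon end of the dipole attacks the substituted alkyne carbon, and C5-C7 forms, while the oxygen end attacks the terminal alkyne carbon, and O3-C6 forms. At the same time, C5-N2 drops to a single bond and C7-C6 drops to a double bond. The product holds a new ring of five atoms, and the formal charges on N2 and O3 are gone. Of this reaction's class 39 reactions are computed by us and summarised on a card (the numbers of one class's reactions, counted together); each is, as drawn, a 1,3-dipolar cycloaddition of a nitrone to an alkyne; these reactions all pair a nitrone with a terminal alkyne; of each the card counts the path that bonds the substituted carbon of the alkyne to the carbon end of the dipole. The level is ωB97M-V/def2-TZVP//B3LYP-D3(BJ)/def2-SVP in the gas phase, the energies are electronic, and a barrier counts from the separated molecules. Eight of ten barriers of the card lie between 9.1 kcal/mol and 13.7 kcal/mol; the median is 11.8 kcal/mol. On its own members, one left out at a time, the card's estimate errs by 1.8 kcal/mol on the mean and stays within two kcal/mol for 62% of them. Without this reaction in the count the card's median, its estimate, is 11.6 kcal/mol. This reaction's calculated barrier is 12.6 kcal/mol. Among the card's barriers this one lies inside the span that holds eight of ten. Estimate and calculation lie 1.0 kcal/mol apart, the estimate too low; on the mean the card errs by 1.8 kcal/mol, so this miss is the smaller. At the saddle point, in eight of ten of the card's reactions C5-C7 measures between 2.16 Å and 2.26 Å; the card's estimate is 2.23 Å, the calculated length 2.13 Å; in eight of ten of the card's reactions O3-C6 measures between 1.98 Å and 2.12 Å; the card's estimate is 2.07 Å, the calculated length 2.12 Å.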